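On seeing `N/[C:2]([N:6]=[CH2:9])=[N:1]/[CH:8](N)N` beside `N[C:8](N)=[N:1][C:2](=[NH2+])[NH:6][CH2-:9]`, the forecaster thought of an intramolecular hydrogen transfer. As drawn, H8 sits on C8, a carbon that also carries two amino groups and is bonded to N1. N1 is bonded to C2, and C2 is bonded to N6, the nitrogen that bears the terminal methylene carbon C9. The step is written as `N/[C:2]([N:6]=[CH2:9])=[N:1]/[CH:8](N)N>>N[C:8](N)=[N:1][C:2](=[NH2+])[NH:6][CH2-:9]`. In it C8-H8 breaks and N6-H8 forms. In the drawn product C9 bears a formal negative charge, and the terminal nitrogen on C2 bears the formal positive charge.

The forecaster reasoned that the hydrogen would have to bridge the amidine unit inside a small cyclic arrangement of C8, N1, C2, N6 and H8. Such a bent passage was expected to cost more than an open, linear transfer. The forecaster argued that the two amino groups on C8 should ease the loosening of the bond from carbon to hydrogen, but that this help would be limited. On the receiving side, the forecaster pictured the lone pair of N6 taking up the hydrogen. It reasoned that the reorganisation would leave negative charge on a poorly stabilised methylene carbon next to a cationic amidine unit. The charge-separated product should therefore lie above the neutral reactant. From that the forecaster inferred a transition state on the product side. The breaking bond was expected to be considerably stretched there, and the new bond to nitrogen should already be fairly short. The barrier was guessed to lie in the range of constrained hydrogen shifts toward a charge-separated product.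

The geometry comes first. In the optimised minimum that opens the path, the hydrogen is bound to carbon with a C8-H8 distance of 1.11 Å at the reactant end of the path. At the saddle point the calculation finds a C8-H8 distance of 1.56 Å at the transition state. The forecast of 1.40 Å for C8-H8 was 0.16 Å too short. On the nitrogen side the same structure has an N6-H8 distance of 1.21 Å. Concerning this contact, the forecast of 1.30 Å for N6-H8 was 0.09 Å too long, which counts as a hit. When the transfer is complete the hydrogen rests on nitrogen with an N6-H8 distance of 1.02 Å at the product end of the path.

How far have the two bonds come at the saddle point? For what follows, charges are IAO charges and bond orders are Wiberg bond orders in the IAO basis, at B3LYP-D3(BJ)/def2-SVP. The hydrogen is shared between its two partners with a C8-H8 bond order of 0.29 at the transition state and an N6-H8 bond order of 0.56. Expressed as progress, C8-H8 stands at 68% of its change in bond order, and N6-H8 stands at 63% of its change in bond order. The two forming and breaking bonds have made 66% of their change in bond order on average. As to the place of the saddle point on the path, the blind forecast that the transition state would be late holds: the saddle point is late. The framework takes part as well: the computed structure shows a C8-N1 bond order of 1.16 at the transition state and a C2-N1 bond order of 1.48.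

The energies remain. Throughout, the level is ωB97M-V/def2-TZVP//B3LYP-D3(BJ)/def2-SVP in the gas phase and the energies are given in electronic energy, unless something else is named; a barrier is counted from the minimum at the reactant end of the path. Between reactant and product the calculation gives a reaction energy in electronic energy between the minima at the two ends of the path at ωB97M-V/def2-TZVP//B3LYP-D3(BJ)/def2-SVP in the gas phase that comes to 21.9 kcal/mol. The climb to the saddle point comes out as a barrier of 49.8 kcal/mol in electronic energy above the minimum at the reactant end of the path at ωB97M-V/def2-TZVP//B3LYP-D3(BJ)/def2-SVP in the gas phase. The blind forecast of 42.0 kcal/mol for the barrier in electronic energy above the minimum at the reactant end of the path at ωB97M-V/def2-TZVP//B3LYP-D3(BJ)/def2-SVP in the gas phase was 7.8 kcal/mol too low.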